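`C=[C:3]=[C:5]([C:7](=C)C)[NH2:6]`

Notes to self on this step. C5 carries the amino group, N6, and an isopropenyl group attached through its carbon C7; the third neighbour of C5 is C3, the central carbon of an allene, whose other double bond goes to a terminal methylene. With labels, the step is `C=[C:3]=[C:5]([C:7](=C)C)[NH2:6]>>C=[C:3]([C-:5]=[NH2+:6])[C:7](=C)C`. A class means here the same pattern of bonds that form, break or change their order, between the same elements; its members are steps of two public data sets, computed anew.

The reactant is a neutral open chain of six carbons and one nitrogen, with no formal charges. C3, C5 and C7 carry no hydrogen, and N6 carries two. Besides its bond to C5, C7 holds a methyl group and a double bond to a methylene. That double bond stands unchanged on both sides of the arrow, and so does the double bond from C3 to its terminal methylene. No hydrogen changes place either.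

Four bonds among the labelled atoms change. C7-C3 forms and C5-C7 breaks, so the isopropenyl group migrates whole from C5 to the neighbouring carbon C3. C5-N6 rises to a double bond and C5-C3 drops to a single bond. At the saddle point the carbons C3, C5 and C7 form a three-membered ring, and the changing bond C5-N6 lies outside that ring.

New in the product: C3 bears the isopropenyl group, next to its methylene and C5. C5 has just two neighbours, C3 and N6, and a formal negative charge. N6 keeps its two hydrogens and has a formal positive charge, which leaves the molecule neutral overall.

Counted from the minimum at the reactant end of the path: electronic energies, gas phase, geometries from B3LYP-D3(BJ)/def2-SVP throughout. 57.4 kcal/mol at B3LYP/def2-SVP, 57.2 kcal/mol at B3LYP-D3(BJ)/def2-SVP: this step's barrier moves by -0.2 kcal/mol between the two. Of its class 116 steps are computed alike: for them that move has a median of -0.1 kcal/mol, and eight of ten lie between -0.6 kcal/mol and +0.3 kcal/mol: this step lies inside that span. A small median move, -0.1 kcal/mol: what counts on a next step of this class computed alike is the allowance, 0.5 kcal/mol around the barrier at B3LYP/def2-SVP with the median added: it held in eight of ten or more of these steps. On this step itself 57.4 kcal/mol with the median added gives 57.3 kcal/mol, 0.1 kcal/mol from the 57.2 kcal/mol at B3LYP-D3(BJ)/def2-SVP: within that allowance; taken as it is, the barrier at B3LYP/def2-SVP misses that at B3LYP-D3(BJ)/def2-SVP by 0.2 kcal/mol; this step is one of the 116 steps counted.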